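Look first at what hangs on the reacting atoms in `COC(=O)C[c:3]1[n:4][n:7][cH:11][n:6][n:1]1.C[C:9]#[CH:5]>>COC(=O)C[C@:3]12[N:4]=[N:7][C@H:11]([N:6]=[N:1]1)[CH:5]=[C:9]2C`. The ring on the left has six atoms, four nitrogens and two carbons. C3 carries a methylene group that leads on to a methyl ester, and its ring neighbours are N4 and N1. C11 carries only a hydrogen, and its ring neighbours are N7 and N6. On the small partner, C9 carries a methyl group and C5 a hydrogen. In the drawn product C3-C9 and C11-C5 form, C5-C9 drops from a triple to a double bond, and N1-N6 and N4-N7 each rise to a double bond. The step drawn here, read from left to right, is a Diels-Alder reaction of an azine with an alkyne.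

Before any energy was known, the forecaster reasoned that the nitrogen-rich ring would accept electron density from the alkyne. It expected the ester-bearing methylene group on C3 to help slightly, and it expected the methyl group on C9 to help as well. The forecaster thought an alkyne a poorer partner than the matching alkene because its pi bond would be stiffer. Giving up the delocalised ring should cost little, but the change at the two ring carbons should still cost something. The forecaster concluded with one figure for the barrier from these points. On the reaction energy, the forecaster argued that the two strong new bonds and the two nitrogen-nitrogen double bonds would outweigh the spent pi bonds. It expected lost conjugation to offset part of this, and it concluded that the adduct would lie clearly below the separated reactants.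

For the numbers from here on, energies are given in electronic energy at ωB97M-V/def2-TZVP//B3LYP-D3(BJ)/def2-SVP in the gas phase and a barrier is counted from the separated molecules, unless something else is named. The calculation arrives at a barrier that comes to 19.0 kcal/mol above the separated molecules, in electronic energy at ωB97M-V/def2-TZVP//B3LYP-D3(BJ)/def2-SVP in the gas phase. The blind forecast of 22.0 kcal/mol for the barrier in electronic energy above the separated molecules at ωB97M-V/def2-TZVP//B3LYP-D3(BJ)/def2-SVP in the gas phase came out 3.0 kcal/mol too high.

That is the bare electronic figure for the saddle point, and the other kinds of energy come one at a time. Zero-point energy comes in first, giving a barrier that comes to 20.6 kcal/mol above the separated molecules, in electronic energy with zero-point energy at ωB97M-V/def2-TZVP//B3LYP-D3(BJ)/def2-SVP in the gas phase. Enthalpy is next, with a barrier that comes to 19.6 kcal/mol above the separated molecules, in enthalpy at ωB97M-V/def2-TZVP//B3LYP-D3(BJ)/def2-SVP in the gas phase. The activation term that goes into a rate is the gap between the saddle point and the starting molecules at a given temperature and standard state, with the entropy term counted in. Taking that step brings a barrier that comes to 34.0 kcal/mol above the separated molecules, in free energy (harmonic, 1 atm) at ωB97M-V/def2-TZVP//B3LYP-D3(BJ)/def2-SVP in the gas phase. Treating the low modes differently leaves a barrier that comes to 33.5 kcal/mol above the separated molecules, in free energy (low modes after Grimme, 1 atm) at ωB97M-V/def2-TZVP//B3LYP-D3(BJ)/def2-SVP in the gas phase. Changing the standard state on the harmonic figure gives a barrier that comes to 32.1 kcal/mol above the separated molecules, in free energy (harmonic, 1 M) at ωB97M-V/def2-TZVP//B3LYP-D3(BJ)/def2-SVP in the gas phase. With both changes made, the figure is a barrier that comes to 31.6 kcal/mol above the separated molecules, in free energy (low modes after Grimme, 1 M) at ωB97M-V/def2-TZVP//B3LYP-D3(BJ)/def2-SVP in the gas phase.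

Now for where the step leads. The two sides show a reaction energy of -39.2 kcal/mol between the separate, relaxed molecules of the two sides, in electronic energy at ωB97M-V/def2-TZVP//B3LYP-D3(BJ)/def2-SVP in the gas phase. The blind forecast of -31.0 kcal/mol for the reaction energy in electronic energy between the separate, relaxed molecules of the two sides at ωB97M-V/def2-TZVP//B3LYP-D3(BJ)/def2-SVP in the gas phase came out 8.2 kcal/mol too high. The path ends show a reaction energy of -33.2 kcal/mol between the minima at the two ends of the path, in electronic energy at ωB97M-V/def2-TZVP//B3LYP-D3(BJ)/def2-SVP in the gas phase. The geometry method shows a reaction energy of -31.8 kcal/mol between the minima at the two ends of the path, in electronic energy at B3LYP-D3(BJ)/def2-SVP in the gas phase.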